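In `c1ccc([C:6]#[N+:8][CH2-:9])cc1.Fc1cccc([C:7]#[CH:5])c1>>Fc1cccc([C:7]2=[CH:5][C:6](c3ccccc3)=[N:8][CH2:9]2)c1`, the bonds to make are C6-C5 and C9-C7, and no bond breaks as drawn. As drawn, from left to right, this step is a 1,3-dipolar cycloaddition of a nitrile ylide to an alkyne.

The ylide, `[CH2-:9][N+:8]#[C:6]c1ccccc1`, has three atoms in its reacting chain: C6, N8 and C9. C6 bears an unsubstituted phenyl ring and is drawn with a triple bond to N8. N8 carries the formal positive charge. C9 is a methylene end with two hydrogens and the formal negative charge, joined to N8 by a single bond. That bond is drawn as a single bond on both sides of the arrow.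

The alkyne, `[CH:5]#[C:7]c1cccc(F)c1`, is a terminal one. C5 bears the one alkyne hydrogen. C7 bears a phenyl ring with a fluorine meta to the alkyne.

The drawing also says which end meets which. The phenyl-bearing carbon of the ylide, C6, forms its new bond to the hydrogen-bearing alkyne carbon, C5. The methylene end, C9, forms its new bond to the aryl-bearing alkyne carbon, C7. C5-C7, a triple bond in the alkyne, drops to a double bond.

The product, `Fc1cccc([C:7]2=[CH:5][C:6](c3ccccc3)=[N:8][CH2:9]2)c1`, holds one new five-membered ring with a single nitrogen in it. In that product C6 has a double bond to N8, and the two aryl groups stand on C6 and C7, with C5 between them. C9 is now a ring methylene, and neither it nor N8 bears a formal charge. Both aryl rings are untouched, and no hydrogen moves from one atom to another.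

Barriers from the separated molecules, in electronic energy, in the gas phase, on geometries optimised at B3LYP-D3(BJ)/def2-SVP. This step's barrier is 3.8 kcal/mol at B3LYP-D3(BJ)/def2-SVP and 7.6 kcal/mol at ωB97M-V/def2-TZVP: it moves by +3.8 kcal/mol. The 50 steps of its class computed alike show +2.9 kcal/mol in the median for that change, eight of ten between +2.4 kcal/mol and +4.6 kcal/mol: this step lies inside that span. Add the class's median to a barrier at B3LYP-D3(BJ)/def2-SVP: in eight of ten or more of these steps the sum lay within 1.7 kcal/mol of the barrier at ωB97M-V/def2-TZVP; on a next step of the class allow for as much. For this step the sum is 6.7 kcal/mol and the barrier at ωB97M-V/def2-TZVP 7.6 kcal/mol: 0.9 kcal/mol apart, within the allowance; with nothing added the two barriers lie 3.8 kcal/mol apart; this step is itself among the 50 steps counted.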